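`[H]/N=[CH:8]/[NH:7]C(N)(N)OC`

Three bonds define this step: N7-H7 breaks, C8-H8 breaks, and H7-H8 forms, so that dihydrogen leaves the molecule. The reactant is `[H]/N=C/NC(N)(N)OC`, written with labels as `[H]/N=[CH:8]/[NH:7]C(N)(N)OC`. In it N7 carries H7 and is joined on one side to the carbon that bears two amino groups and a methoxy group, and on the other side to C8. C8 in turn carries H8 and is doubly bonded to the terminal imine nitrogen. The two hydrogens that leave therefore sit on neighbouring atoms. Once they are gone, N7-C8 rises to a double bond, and the product `COC(N)(N)[N:7]=[C:8]=N` has C8 doubly bonded to a nitrogen on each side; the second product is `[H][H]`. At the saddle point the reacting atoms N7, C8, H8 and H7 form a ring of four atoms.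

The substituted carbon on N7 takes no part in the bond changes as drawn, and the question of interest in this case is a narrow one. How high is the barrier for this elimination, and by how much does the number differ when the energy is evaluated at other levels on the same set of optimised structures? A convention is needed before any energy is quoted: the level is B3LYP-D3(BJ)/def2-SVP in the gas phase and the energies are given in electronic energy, unless something else is named; a barrier is counted from the minimum at the reactant end of the path.

The differences between levels are taken up ahead of the barriers themselves. For one of the two further levels considered, in electronic energy in the gas phase, the change from B3LYP-D3(BJ)/def2-SVP to M06-2X/def2-TZVP//B3LYP-D3(BJ)/def2-SVP raises the barrier, counted from the minimum at the reactant end of the path, by 4.7 kcal/mol. For the other, in electronic energy in the gas phase, the change from B3LYP-D3(BJ)/def2-SVP to ωB97M-V/def2-TZVP//B3LYP-D3(BJ)/def2-SVP raises the barrier, counted from the minimum at the reactant end of the path, by 4.0 kcal/mol. These two statements concern this saddle point and these levels only; nothing is shown about which value is the right one.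

As for the absolute values, in the same order of levels, the barrier in electronic energy above the minimum at the reactant end of the path in the gas phase, always with the saddle point and the minima on both sides as optimised at B3LYP-D3(BJ)/def2-SVP, comes to 91.8 kcal/mol at B3LYP-D3(BJ)/def2-SVP, 96.5 kcal/mol at M06-2X/def2-TZVP and 95.7 kcal/mol at ωB97M-V/def2-TZVP.

What remains is the energy balance of the elimination, from the reactant to the pair of products. The level of the geometry yields a reaction energy of 30.1 kcal/mol in electronic energy between the minima at the two ends of the path at B3LYP-D3(BJ)/def2-SVP in the gas phase. The single-point evaluations come next, with a reaction energy of 29.9 kcal/mol in electronic energy between the minima at the two ends of the path at M06-2X/def2-TZVP//B3LYP-D3(BJ)/def2-SVP in the gas phase. The last of the three levels returns a reaction energy of 31.3 kcal/mol in electronic energy between the minima at the two ends of the path at ωB97M-V/def2-TZVP//B3LYP-D3(BJ)/def2-SVP in the gas phase.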